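`[CH:4]#[CH:6].Brc1ccc([S:5][OH:2])cc1`

What happens at the atoms when this sulfenic acid meets acetylene, and how far apart do two calculations of the step stand?

Let us start with what the drawing shows. Sulfur S5 carries a para-bromophenyl ring and a hydroxyl group made up of O2 and H2, and its partner is acetylene, whose carbons C4 and C6 each bear one hydrogen: `[CH:4]#[CH:6].Brc1ccc([S:5][OH:2])cc1>>Brc1ccc([S@@:5]([CH:6]=[CH2:4])=[O:2])cc1`.

As drawn, from left to right, this step is a syn addition of a sulfenic acid to an alkyne over five centres, giving the vinyl sulfoxide.

Now look at the product side, where a single molecule stands. S5 is bonded there to the ring, to O2 and to C6, and it is drawn with a defined configuration. The C6-S5 bond forms, joining one acetylene carbon to sulfur. The O2-H2 bond breaks, and H2 passes from O2 to the other acetylene carbon, where the C4-H2 bond forms. O2 has a single bond to S5 on the left and a double bond to S5 on the right, and it carries no hydrogen in the product. C4-C6 is drawn as a triple bond on the left and a double bond on the right. C6 now bears S5 and its own hydrogen, while C4 is a methylene end, bearing its own hydrogen and the former H2.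

Each reaction energy is taken between the separate, relaxed molecules of the two sides; the geometries come from B3LYP-D3(BJ)/def2-SVP and stay the same at both levels; all energies are electronic energies in the gas phase.

This step's reaction energy is -26.1 kcal/mol at B3LYP-D3(BJ)/def2-SVP and -32.7 kcal/mol at B3LYP-D3(BJ)/def2-TZVP: a shift of -6.6 kcal/mol.

For this class (289 counted steps), shifts run from -6.6 kcal/mol to -4.5 kcal/mol in eight cases of ten, with a median of -5.9 kcal/mol; among those counted, this step lies at the lower end of that span.

For a further step of this class, take 5.9 kcal/mol off the value at B3LYP-D3(BJ)/def2-SVP, and the result estimates its reaction energy at B3LYP-D3(BJ)/def2-TZVP, give or take 1.4 kcal/mol, as far as that span reaches from the median; it is the shift's spread that the margin measures: how near either level comes to the true value is another matter.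

Worked on this step, -26.1 kcal/mol less 5.9 kcal/mol makes -32.0 kcal/mol, where B3LYP-D3(BJ)/def2-TZVP gives -32.7 kcal/mol; 0.7 kcal/mol apart, inside the margin.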